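Begin at the reactant end of the path, before any bond has started to change. You have two molecules side by side, `C/[N+:5]([CH2-:3])=[CH:8]/C#N` and `C[C:4]#[C:6]C#N`, and the other end of the path holds a single molecule, `C[N:5]1[CH2:3][C:4](C)=[C:6](C#N)[C@H:8]1C#N`. The step drawn here, read from left to right, is a 1,3-dipolar cycloaddition of an azomethine ylide to an alkyne.

What do you find at the reacting atoms? Take the ylide. Its reacting stretch runs through three atoms: C3, N5 and C8. C3 is a methylene end with a formal negative charge, and it is bonded to N5. N5 has a formal positive charge, carries a methyl group and is drawn with a double bond to C8. C8 carries one hydrogen and a cyano group.

Now the alkyne. What stands on each end of its triple bond? The triple bond joins C4 and C6. C4 carries a methyl group, and C6 carries a cyano group. Each of these two carbons thus has one substituent, and the second cyano group of the system sits right on a reacting atom, as the first one does on C8.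

Which new bonds must form? There are two. C8-C6 forms, and it links the cyano-bearing carbon of the ylide to the cyano-bearing carbon of the alkyne. C3-C4 forms, and it links the methylene end to the methyl-bearing carbon of the alkyne. No bond breaks in this step.

What becomes of the triple bond? C6-C4 drops to a double bond, and in the product that double bond still has its methyl group on C4 and its cyano group on C6.

And the formal charges? The product has none. N5 is drawn there with three single bonds, to its methyl group, to C3 and to C8. C3 is now a ring methylene standing between N5 and C4. C8 keeps its hydrogen and its cyano group, and it is drawn as a stereocentre between N5 and C6. The two cyano groups now stand on neighbouring ring carbons.

Count the ring of the product: N5, C3, C4, C6 and C8, five atoms.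

Energies are electronic, at B3LYP-D3(BJ)/def2-SVP in the gas phase, counted from the complex of the two partners; how far a bond has come means the share made of its change in Wiberg bond order between the path's two ends. The step has a barrier of 11.6 kcal/mol and a reaction energy of -57.3 kcal/mol. The saddle point in numbers: C8-C6 2.64 Å (bond order 0.15) and C3-C4 2.29 Å (bond order 0.28). There the two forming bonds have come 21% of their way on the mean; in its class, 123 steps computed alike, the median is 21% and eight of ten lie between 15% and 23%: this step lies inside that span. Of these steps the half with a reaction energy of -67.2 kcal/mol or under has its saddle points at a median of 19%, the other half at 22%: in this class the bonds have come less far at the saddle points of the more downhill steps; this step is of the less downhill half. Its class beside two others computed alike, in the order of their median reaction energies; each gives that median and the median of how far the bonds have come at the saddle points: this step's class, 123 steps: -67.2 kcal/mol, 21%; a [2+2] cycloaddition of a ketene with an alkene to a cyclobutanone, 53 steps: -28.4 kcal/mol, 41%; a four-electron ring opening of a 1-azetine, 284 steps: -6.2 kcal/mol, 46%. Eight of ten or more of the steps of this step's class keep within 6 points of its median; allow for as much on a next step of the class; less far the more downhill that next step is.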